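`C[O:6][C:5](C)(C)/[C:9](N)=[CH:2]/N`

Let us start with the bookkeeping. One bond has to be made, C2-O6, and one bond has to be given up, C5-O6. You can read that straight off the reaction, `C[O:6][C:5](C)(C)/[C:9](N)=[CH:2]/N>>C[O:6][CH:2](N)[C:9](N)=[C:5](C)C`. In the reactant `C[O:6][C:5](C)(C)/[C:9](N)=[CH:2]/N` the methoxy oxygen O6 sits on C5, the carbon that carries two methyl groups. In the product `C[O:6][CH:2](N)[C:9](N)=[C:5](C)C` the same oxygen sits on C2, the carbon that bears an amino group and a hydrogen. What happens to the carbon chain in between? C9 stands between the two termini. The bond C9-C2 drops to a single bond, and C5-C9 rises to a double bond. So the methoxy group passes from one end of a three-carbon unit to the other while the double bond shifts the opposite way.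

Which atoms take part at the saddle point? O6, C5, C9 and C2, and there the reacting atoms form a ring of four atoms.

Now you want an energy, and that needs a convention. For what comes next, the level is B3LYP-D3(BJ)/def2-SVP in the gas phase and the energies are given in electronic energy, unless something else is named; a barrier is counted from the minimum at the reactant end of the path.

How high is the saddle point at the level where the geometries were optimised? The calculation finds a 45.7 kcal/mol barrier in electronic energy above the minimum at the reactant end of the path at B3LYP-D3(BJ)/def2-SVP in the gas phase. And where does the product end lie? The same optimised minima yield a reaction energy of -3.7 kcal/mol in electronic energy between the minima at the two ends of the path at B3LYP-D3(BJ)/def2-SVP in the gas phase.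

The other levels are single points on those optimised structures. How far does the number differ from level to level? Take first the level whose name differs only by the missing dispersion term. Here the single points give a 45.2 kcal/mol barrier in electronic energy above the minimum at the reactant end of the path at B3LYP/def2-SVP//B3LYP-D3(BJ)/def2-SVP in the gas phase, along with a reaction energy of -4.8 kcal/mol in electronic energy between the minima at the two ends of the path at B3LYP/def2-SVP//B3LYP-D3(BJ)/def2-SVP in the gas phase. As for the shift, going from B3LYP-D3(BJ)/def2-SVP to B3LYP/def2-SVP//B3LYP-D3(BJ)/def2-SVP, in electronic energy in the gas phase, moves the barrier, counted from the minimum at the reactant end of the path, by 0.5 kcal/mol, which counts as about the same.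

Then comes the remaining level. For this one you get a 54.8 kcal/mol barrier in electronic energy above the minimum at the reactant end of the path at M06-2X/def2-TZVP//B3LYP-D3(BJ)/def2-SVP in the gas phase, and beside it a reaction energy of -2.6 kcal/mol in electronic energy between the minima at the two ends of the path at M06-2X/def2-TZVP//B3LYP-D3(BJ)/def2-SVP in the gas phase. Set against the level of the geometry, going from B3LYP-D3(BJ)/def2-SVP to M06-2X/def2-TZVP//B3LYP-D3(BJ)/def2-SVP, in electronic energy in the gas phase, raises the barrier, counted from the minimum at the reactant end of the path, by 9.1 kcal/mol.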